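`CO[C:9]1=[CH:8][C@@:10]2(C(F)(F)F)[C:4](=O)[O:2][C@@H:5]1[CH:6]=[CH:7]2`

Start with the drawing, before any energy. C10 is a quaternary bridgehead: it carries the trifluoromethyl group and is bonded to the carbonyl carbon C4. The other bridgehead, C5, carries one hydrogen and the ester oxygen O2, and its neighbour C9 carries the methoxy group. So the two bridgeheads hold the ends of a two-atom ester bridge, C4 and O2. Here is the step you are reading: `CO[C:9]1=[CH:8][C@@:10]2(C(F)(F)F)[C:4](=O)[O:2][C@@H:5]1[CH:6]=[CH:7]2>>O=[C:4]=[O:2].CO[c:9]1[cH:5][cH:6][cH:7][c:10](C(F)(F)F)[cH:8]1`. The step drawn here, read from left to right, is a retro-Diels-Alder loss of carbon dioxide from the bicyclic adduct of a 2-pyrone and an alkyne.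

Which bonds have to go? C10-C4 breaks and C5-O2 breaks. C4 and O2 leave with the carbonyl oxygen as carbon dioxide, and the six carbons C5, C6, C7, C10, C8 and C9 remain as a benzene ring that bears both substituents.

What should that cost, and what should it pay? The forecaster reasoned that the products would gain a benzene ring and a very stable carbon dioxide molecule. It expected a strongly downhill step. The forecaster reasoned that the step was orbital-allowed. The saddle point should already enjoy a good part of the new ring's stabilisation. The forecaster reasoned that the trifluoromethyl group would slightly weaken C10-C4. The methoxy group on C9 should help the new ring. Neither substituent should raise the barrier.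

Now for energies. What follows is electronic energy at ωB97M-V/def2-TZVP on geometries from B3LYP-D3(BJ)/def2-SVP in the gas phase wherever nothing else is named, with each barrier counted from the reactant at its lowest located minimum.

How high is the climb from there? The calculation arrives at a barrier of 21.9 kcal/mol in electronic energy above the reactant at its lowest located minimum at ωB97M-V/def2-TZVP//B3LYP-D3(BJ)/def2-SVP in the gas phase. The blind forecast of 26.0 kcal/mol for the barrier in electronic energy above the reactant at its lowest located minimum at ωB97M-V/def2-TZVP//B3LYP-D3(BJ)/def2-SVP in the gas phase came out 4.1 kcal/mol too high.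

From where else can you count? Take the path's own starting minimum, and you have a barrier of 21.9 kcal/mol in electronic energy above the minimum at the reactant end of the path at ωB97M-V/def2-TZVP//B3LYP-D3(BJ)/def2-SVP in the gas phase.

Now hold the geometries fixed and change only the method behind the energy. On the geometries optimised at B3LYP-D3(BJ)/def2-SVP, the saddle point's and those of the minima on both sides, the barrier in electronic energy above the reactant at its lowest located minimum in the gas phase comes to 16.6 kcal/mol at B3LYP-D3(BJ)/def2-SVP, 15.8 kcal/mol at B3LYP-D3(BJ)/6-31G(d), 23.0 kcal/mol at M06-2X/6-31G(d), 22.2 kcal/mol at M06-2X/def2-TZVP and 21.9 kcal/mol at ωB97M-V/def2-TZVP. How far does each level move the barrier? Set against B3LYP-D3(BJ)/def2-SVP, B3LYP-D3(BJ)/6-31G(d)//B3LYP-D3(BJ)/def2-SVP moves the barrier, counted from the reactant at its lowest located minimum, by 0.8 kcal/mol, which counts as about the same, both in electronic energy in the gas phase. Next, set against B3LYP-D3(BJ)/def2-SVP, M06-2X/6-31G(d)//B3LYP-D3(BJ)/def2-SVP raises the barrier, counted from the reactant at its lowest located minimum, by 6.4 kcal/mol, both in electronic energy in the gas phase. Then, set against B3LYP-D3(BJ)/def2-SVP, M06-2X/def2-TZVP//B3LYP-D3(BJ)/def2-SVP raises the barrier, counted from the reactant at its lowest located minimum, by 5.6 kcal/mol, both in electronic energy in the gas phase.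

Where does the step lead? The calculation finds a reaction energy in electronic energy between the minima at the two ends of the path at ωB97M-V/def2-TZVP//B3LYP-D3(BJ)/def2-SVP in the gas phase that comes to -48.2 kcal/mol. It also returns a reaction energy in electronic energy between the minima at the two ends of the path at B3LYP-D3(BJ)/def2-SVP in the gas phase that comes to -54.2 kcal/mol. The two sides give a reaction energy in electronic energy between the separate, relaxed molecules of the two sides at ωB97M-V/def2-TZVP//B3LYP-D3(BJ)/def2-SVP in the gas phase that comes to -44.6 kcal/mol. The blind forecast of -50.0 kcal/mol for the reaction energy in electronic energy between the separate, relaxed molecules of the two sides at ωB97M-V/def2-TZVP//B3LYP-D3(BJ)/def2-SVP in the gas phase came out 5.4 kcal/mol too low.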